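The reacting atoms and the groups next to them can be read from the reaction as drawn: `Fc1cccc([C:3]([CH:4]=[C:7]=[O:10])=[O:5])c1.FC(F)(F)[CH:8]=[O:1]>>Fc1cccc([C:3]2=[CH:4][C:7](=[O:10])[O:1][C@@H:8](C(F)(F)F)[O:5]2)c1`.

As drawn, from left to right, this step is a [4+2] cycloaddition of an alpha-oxoketene with a carbonyl compound to a 1,3-dioxin-4-one.

What is each molecule? In `[O:10]=[C:7]=[CH:4][C:3](=[O:5])c1cccc(F)c1`, C3 is a ketone carbon, doubly bonded to O5, and it carries a phenyl ring with a fluorine meta to C3. Its other neighbour is C4, which bears one hydrogen and is doubly bonded to C7. C7 is in turn doubly bonded to O10, so C4, C7 and O10 make up the ketene unit. The other molecule, `[O:1]=[CH:8]C(F)(F)F`, is an aldehyde: C8 bears one hydrogen and a trifluoromethyl group, and it is doubly bonded to O1.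

Which bonds join the two molecules? Two bonds form: O5-C8 and C7-O1. O5 and C7 come from the oxoketene, C8 and O1 from the aldehyde.

What becomes of the double bonds as drawn? C8-O1 drops to a single bond. O5-C3 drops to a single bond. C4-C7 drops to a single bond. C3-C4 rises to a double bond. O10 stands doubly bonded on C7 on both sides of the arrow.

What is new in the product? The molecule `[O:10]=[C:7]1[CH:4]=[C:3](c2cccc(F)c2)[O:5][C@H:8](C(F)(F)F)[O:1]1` holds a six-membered ring of C3, C4, C7, O1, C8 and O5. C8 now bears two ring oxygens beside its hydrogen and the trifluoromethyl group, and C7 is a ring carbonyl carbon.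

Gas phase, electronic energies, barriers from the complex of the two partners; the geometries come from B3LYP-D3(BJ)/def2-SVP. From the separated molecules this step's barrier at M06-2X/def2-TZVP reads 3.9 kcal/mol; they first bind to a complex 7.1 kcal/mol below them, and from that complex the barriers here are counted.

At M06-2X/def2-TZVP this step's barrier is 11.0 kcal/mol, at ωB97M-V/def2-TZVP 9.7 kcal/mol: a move by -1.3 kcal/mol. For that change the class's median is -1.1 kcal/mol over 248 steps computed alike; eight of ten lie between -1.5 kcal/mol and -0.7 kcal/mol; this step lies inside that span. Add the class's median to a barrier at M06-2X/def2-TZVP: in eight of ten or more of these steps the sum lay within 0.4 kcal/mol of the barrier at ωB97M-V/def2-TZVP; on a next step of the class allow for as much. On this step itself 11.0 kcal/mol with the median added gives 9.9 kcal/mol, 0.2 kcal/mol from the 9.7 kcal/mol at ωB97M-V/def2-TZVP: within that allowance; taken as it is, the barrier at M06-2X/def2-TZVP misses that at ωB97M-V/def2-TZVP by 1.3 kcal/mol; this step is itself among the 248 steps counted.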